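Which bonds change in `C[C:8]#[N+:3][CH2-:6].COC[N:1]=[C:7](C)C>>COC[N:1]1[CH2:6][N:3]=[C:8](C)[C:7]1(C)C`, how far have they come at the transition state, and how high is the barrier?

Two bonds form, C8-C7 and C6-N1, and the drawing shows no bond that breaks. C7-N1 drops to a single bond, and N3-C8 drops from a triple to a double bond. C6 is a methylene end with a formal negative charge, N3 carries the formal positive charge and stands between C6 and C8, and C8 bears a methyl group. C7 bears two methyl groups, and N1 bears a methoxymethyl group. The product holds a five-membered ring.

The step drawn here, read from left to right, is a 1,3-dipolar cycloaddition of a nitrile ylide to an imine. Partner A is `[CH2-:6][N+:3]#[C:8]C`, which bears N3, C6 and C8, and partner B is `COC[N:1]=[C:7](C)C`, which bears N1 and C7.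

These structures leave three matters open. How long are the two new bonds at the saddle point, and how far has each come? Does charge pass between the partners, and in which direction? What does it cost to bend each partner into shape?

Bond orders are Wiberg bond orders in the IAO basis and charges are IAO charges, at B3LYP-D3(BJ)/def2-SVP. The optimised saddle point has 2.27 Å for C8-C7 and 2.38 Å for C6-N1 at the transition state. In the product the same two bonds measure a C8-C7 distance of 1.53 Å at the product end of the path and a C6-N1 distance of 1.46 Å. As for bond order, the bond order of C6-N1 at the transition state, 0.22, is smaller than that of C8-C7, 0.29. On average the two forming bonds stand at 26% of their change in bond order at the transition state, and the saddle point is early. The reaction centre also holds C7-N1 with a bond order of 1.59 at the transition state and C6-N3 with a bond order of 1.51. The calculation assigns this structure a synchronicity of 0.86 at the transition state, and along the path the bonds change in one stage.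

Now the direction of charge. Partner A has given up 0.16 e of charge at the transition state, and partner B has taken up 0.16 e of charge at the transition state. The methylene end of partner A appears as C6 with a charge of -0.27 e at the reactant end of the path and as C6 with a charge of -0.16 e at the transition state.

The remaining questions concern energy. The level is ωB97M-V/def2-TZVP//B3LYP-D3(BJ)/def2-SVP in the gas phase, the energies are given in electronic energy and a barrier is counted from the separated molecules, unless something else is named. On the cost of bending, the electronic distortion energy of partner B at B3LYP-D3(BJ)/def2-SVP in the gas phase, 6.6 kcal/mol, is smaller than that of partner A, 12.6 kcal/mol. The attraction between the bent partners enters the balance, and the 12.6 kcal/mol of electronic energy to distort partner A, the 6.6 kcal/mol of electronic energy to distort partner B and the electronic interaction energy of -17.2 kcal/mol between them add up to the barrier of 2.0 kcal/mol in electronic energy above the separated molecules at B3LYP-D3(BJ)/def2-SVP in the gas phase.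

How high is the step itself? It has a barrier of 5.4 kcal/mol above the separated molecules, in electronic energy at ωB97M-V/def2-TZVP//B3LYP-D3(BJ)/def2-SVP in the gas phase. And where does it end? The step ends with a reaction energy that comes to -68.5 kcal/mol between the separate, relaxed molecules of the two sides, in electronic energy at ωB97M-V/def2-TZVP//B3LYP-D3(BJ)/def2-SVP in the gas phase.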